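Two bonds have to be made and one broken in the reaction as drawn, `C1CO[B:4]([CH2:8][CH:7]=[CH2:5])O1.C[CH:1]=[O:9]>>C[C@@H:1]([CH2:5][CH:7]=[CH2:8])[O:9][B:4]1OCCO1`: C5-C1 forms, B4-O9 forms, and C8-B4 breaks. As drawn, from left to right, this step is an allylboration of an aldehyde. The boron partner, `C1CO[B:4]([CH2:8][CH:7]=[CH2:5])O1`, holds B4 in a five-membered ring with two oxygens and two methylene carbons. B4 also carries an allyl chain through C8, a methylene carbon joined to C7, and C7 is double-bonded to the terminal methylene carbon C5. The other partner, `C[CH:1]=[O:9]`, is acetaldehyde: C1 bears a methyl group and a hydrogen and is double-bonded to O9. Along the chain, C7-C8 rises to a double bond and C5-C7 drops to a single bond, while O9-C1 also drops to a single bond. In the product, `C[C@@H:1]([CH2:5][CH:7]=[CH2:8])[O:9][B:4]1OCCO1`, C1 is a stereocentre bearing the methyl group, a hydrogen, O9 and C5, and C8 is the terminal methylene carbon of the chain. At the saddle point the reacting atoms form a ring of six atoms, in a boat. Every structure stays as optimised in the gas phase; a solvent model changes the energy alone; one level serves throughout, B3LYP-D3(BJ)/def2-SVP, and the energies are electronic; a barrier is counted from the separated molecules. This step's barrier is 5.7 kcal/mol in the gas phase and 6.4 kcal/mol in a conductor-like polarizable continuum model of toluene, a shift of +0.7 kcal/mol with the change of medium. Among the steps counted for the class, 56 in all, the median of the shifts is +0.7 kcal/mol, and +0.4 kcal/mol to +1.3 kcal/mol is the span of eight in ten; this step is one of the counted; it lies within that span. If a further step of this class is in question, to get the barrier in the conductor-like model of toluene, add 0.7 kcal/mol to the one in the gas phase; the margin on that is 0.6 kcal/mol, the span's greatest distance from the median; that margin is on the change of medium alone; the margin of this class is larger than half of its median shift (0.6 kcal/mol against 0.7 kcal/mol): in eight of ten counted steps the barrier shifts the same way, by +0.4 kcal/mol at one end and +1.3 kcal/mol at the other. For the step at hand, 5.7 kcal/mol plus 0.7 kcal/mol gives 6.4 kcal/mol, the very value computed in the conductor-like model of toluene, to the tenth; the barrier in the gas phase, left as it is, lies 0.7 kcal/mol from the value computed in the conductor-like model of toluene.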